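In the reaction `CS[C:2](=[S:6])[O:1][CH2:8]/[CH:7]=[CH:9]/c1cccc(C(F)(F)F)c1>>CS[C:2]([S:6][C@H:9](c1cccc(C(F)(F)F)c1)[CH:7]=[CH2:8])=[O:1]`, the thiocarbonyl carbon C2 carries a methylsulfanyl group, the doubly bonded sulfur S6 and the oxygen O1. O1 is bonded to the methylene carbon C8, and C8 is joined to C7, the inner carbon of the alkene. The outer alkene carbon C9 bears a hydrogen and a phenyl ring with a trifluoromethyl group in the meta position. Comparing the two sides of the arrow, S6-C9 forms and O1-C8 breaks. C2-O1 rises to a double bond and S6-C2 drops to a single bond. C8-C7 rises to a double bond and C7-C9 drops to a single bond. In the product, C9 carries S6, the aryl ring, a hydrogen and the new terminal alkene. The step drawn here, read from left to right, is a [3,3] rearrangement of an O-allylic thiono compound to the S-allylic thiolo compound, drawn as one step.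

The saddle point and the minima on both sides were optimised at B3LYP-D3(BJ)/def2-SVP in the gas phase, and every other level is a single point on those geometries. At the saddle point the reacting atoms S6, C2, O1, C8, C7 and C9 form a ring of six atoms, in a chair shape. How high is the barrier of this step, what does each level give for it, and how far do the numbers differ from level to level?

The setting, unless another is named: electronic energy, B3LYP-D3(BJ)/def2-SVP, the gas phase, with a barrier measured from the reactant at its lowest located minimum. The optimised structures themselves give a 23.3 kcal/mol barrier in electronic energy above the reactant at its lowest located minimum at B3LYP-D3(BJ)/def2-SVP in the gas phase. The first single point yields a 30.7 kcal/mol barrier in electronic energy above the reactant at its lowest located minimum at M06-2X/def2-TZVP//B3LYP-D3(BJ)/def2-SVP in the gas phase. Next comes a 28.9 kcal/mol barrier in electronic energy above the reactant at its lowest located minimum at ωB97M-V/def2-TZVP//B3LYP-D3(BJ)/def2-SVP in the gas phase. The third single point brings a 28.1 kcal/mol barrier in electronic energy above the reactant at its lowest located minimum at ωB97X-D/6-311+G(d,p)//B3LYP-D3(BJ)/def2-SVP in the gas phase.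

Now the reaction energies: how does the thiolo product stand against the thiono reactant? The optimised minima give a -8.6 kcal/mol reaction energy in electronic energy between the reactant and the product, each at its lowest located minimum at B3LYP-D3(BJ)/def2-SVP in the gas phase. The first single point yields a -8.5 kcal/mol reaction energy in electronic energy between the reactant and the product, each at its lowest located minimum at M06-2X/def2-TZVP//B3LYP-D3(BJ)/def2-SVP in the gas phase. The second returns a -11.3 kcal/mol reaction energy in electronic energy between the reactant and the product, each at its lowest located minimum at ωB97M-V/def2-TZVP//B3LYP-D3(BJ)/def2-SVP in the gas phase. The third brings a -11.5 kcal/mol reaction energy in electronic energy between the reactant and the product, each at its lowest located minimum at ωB97X-D/6-311+G(d,p)//B3LYP-D3(BJ)/def2-SVP in the gas phase.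

How far does each single point stand from the geometry's own level? For the first of them, from B3LYP-D3(BJ)/def2-SVP to M06-2X/def2-TZVP//B3LYP-D3(BJ)/def2-SVP the barrier, counted from the reactant at its lowest located minimum, rises by 7.4 kcal/mol; both barriers are in electronic energy in the gas phase. For the second, from B3LYP-D3(BJ)/def2-SVP to ωB97M-V/def2-TZVP//B3LYP-D3(BJ)/def2-SVP the barrier, counted from the reactant at its lowest located minimum, rises by 5.6 kcal/mol; both barriers are in electronic energy in the gas phase. For the third, from B3LYP-D3(BJ)/def2-SVP to ωB97X-D/6-311+G(d,p)//B3LYP-D3(BJ)/def2-SVP the barrier, counted from the reactant at its lowest located minimum, rises by 4.8 kcal/mol; both barriers are in electronic energy in the gas phase.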